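`COC[C:5](C1CCCC1)=[O+:4][BH3-:6]`

The carbon C5 carries a methoxymethyl group and a cyclopentyl ring and is drawn doubly bonded to O4. O4 bears a formal positive charge and is bonded to B6, which bears a formal negative charge and holds three hydrogens, H6 among them. The step is drawn as `COC[C:5](C1CCCC1)=[O+:4][BH3-:6]>>COC[C@@H:5](C1CCCC1)[O:4][BH2:6]`. The step drawn here, read from left to right, is a hydride shift from boron to carbon in the Lewis adduct of a borane and a carbonyl compound. Reading the two sides against each other, B6-H6 breaks and H6-C5 forms, while C5-O4 drops to a single bond. B6 keeps its other two hydrogens, and the formal charges are gone from the product. C5 now holds four different groups: the former H6, O4, the methoxymethyl group and the cyclopentyl ring.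

The saddle point and the minima on both sides were optimised at B3LYP-D3(BJ)/def2-SVP; B3LYP-D3(BJ)/6-31G(d) and M06-2X/6-311+G(d,p) enter as single points on those geometries. How high is the barrier of this step at each of these levels, and how far does the number differ from level to level? What reaction energy stands beside each barrier?

Unless something else is named, barriers are counted from the reactant at its lowest located minimum and given in electronic energy, in the gas phase, at B3LYP-D3(BJ)/def2-SVP. The step has an 18.9 kcal/mol barrier in electronic energy above the reactant at its lowest located minimum at B3LYP-D3(BJ)/def2-SVP in the gas phase. With the basis set exchanged, the calculation returns a 17.3 kcal/mol barrier in electronic energy above the reactant at its lowest located minimum at B3LYP-D3(BJ)/6-31G(d)//B3LYP-D3(BJ)/def2-SVP in the gas phase. With functional and basis set both exchanged, the step has a 16.8 kcal/mol barrier in electronic energy above the reactant at its lowest located minimum at M06-2X/6-311+G(d,p)//B3LYP-D3(BJ)/def2-SVP in the gas phase.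

Now the reaction energies. Between the two ends of the step stands a reaction energy of -31.6 kcal/mol in electronic energy between the reactant and the product, each at its lowest located minimum at B3LYP-D3(BJ)/def2-SVP in the gas phase. The first single point gives a reaction energy of -31.6 kcal/mol in electronic energy between the reactant and the product, each at its lowest located minimum at B3LYP-D3(BJ)/6-31G(d)//B3LYP-D3(BJ)/def2-SVP in the gas phase. The second single point gives a reaction energy of -35.4 kcal/mol in electronic energy between the reactant and the product, each at its lowest located minimum at M06-2X/6-311+G(d,p)//B3LYP-D3(BJ)/def2-SVP in the gas phase.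

How large is each shift in the barrier? Set against B3LYP-D3(BJ)/def2-SVP, B3LYP-D3(BJ)/6-31G(d)//B3LYP-D3(BJ)/def2-SVP lowers the barrier, counted from the reactant at its lowest located minimum, by 1.6 kcal/mol; both barriers are in electronic energy in the gas phase. Set against B3LYP-D3(BJ)/def2-SVP, M06-2X/6-311+G(d,p)//B3LYP-D3(BJ)/def2-SVP lowers the barrier, counted from the reactant at its lowest located minimum, by 2.1 kcal/mol; both barriers are in electronic energy in the gas phase.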